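`Cc1ccc([N:9]=[N+:6]=[N-:1])cc1.CO[C:4](C)=[CH2:3]`

Notes to self on this step, bonds before anything else. Two new bonds form: N9-C4 and N1-C3. N9-N6 drops to a single bond. C4-C3 drops to a single bond as well. Nothing is marked as breaking outright in the drawing.

The reaction as drawn, with labels on the reacting atoms: `Cc1ccc([N:9]=[N+:6]=[N-:1])cc1.CO[C:4](C)=[CH2:3]>>CO[C@@:4]1(C)[N:9](c2ccc(C)cc2)[N:6]=[N:1][CH2:3]1`

As drawn, from left to right, this step is a 1,3-dipolar cycloaddition of an azide to an alkene.

Reading the left side of the drawing: the azide is a chain of three nitrogens. N9 is bonded to the benzene ring, which carries a methyl group para to N9. N6 sits in the middle of the chain, bonded only to N9 and N1, and bears the formal plus charge. N1 is the terminal atom and bears the formal minus charge. In the other molecule, C3 is a methylene end, and C4 bears a methyl group and a methoxy group.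

Now the right side. The product holds a five-membered ring. Going round it: C4, N9, N6, N1, C3, and back to C4. C3 sits between C4 and N1. N9 sits between C4 and N6 and still bears the benzene ring. C4 has four partners: the methoxy oxygen, the methyl carbon, N9 and C3.

Conventions for these notes: the level is B3LYP-D3(BJ)/def2-SVP in the gas phase, the energies are given in electronic energy and a barrier is counted from the complex of the two partners, unless something else is named. Also, by bond order is meant the Wiberg bond order in the IAO basis, by charge the IAO charge.

Atom pairs to watch along the path: N9 with C4, and N1 with C3. Once 3% of the stretch of the path in which the bonds change lies behind, the electronic energy at B3LYP-D3(BJ)/def2-SVP in the gas phase has come to 12.8 kcal/mol above the complex of the two partners; N9-C4 measures 2.56 Å (bond order 0.05), N1-C3 measures 2.55 Å (0.07).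

Where does the transition state lie? The transition state is reached at 37% of the stretch of the path in which the bonds change.

How high is it? The transition state carries a barrier of 20.6 kcal/mol in electronic energy above the complex of the two partners at B3LYP-D3(BJ)/def2-SVP in the gas phase. Beside that stands a barrier of 26.3 kcal/mol in electronic energy above the complex of the two partners at ωB97M-V/def2-TZVP//B3LYP-D3(BJ)/def2-SVP in the gas phase.

How far have N9-C4 and N1-C3 come at the transition state, counted by bond order? The two forming bonds have made 34% of their change in bond order at the transition state, on average: by that measure (under 40% early, over 60% late) it is early; where it lies on the way, in per cent of the stretch, is another measure.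

Which of the two is further on there? At the transition state, N1-C3 is further along than N9-C4.

Do N9-C4 and N1-C3 change together or one after the other? Along the path N9-C4 lags behind N1-C3. In numbers, N1-C3 is half changed at 41% of the stretch of the path in which the bonds change, and N9-C4 is half changed at 64% of that stretch. The path runs in one stage.

Back to the pairs N9 with C4 and N1 with C3. Once 96% of the stretch of the path in which the bonds change lies behind, the electronic energy at B3LYP-D3(BJ)/def2-SVP in the gas phase has come to 7.3 kcal/mol below the complex of the two partners; N9-C4 measures 1.64 Å (bond order 0.82), N1-C3 measures 1.48 Å (1.00). The point at 96% of that stretch is not the path's end: its energy stands 11.6 kcal/mol above the minimum at the product end of the path. The step comes out with a reaction energy of -18.9 kcal/mol in electronic energy between the minima at the two ends of the path at B3LYP-D3(BJ)/def2-SVP in the gas phase.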